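`C1CC1[N+:1](=[CH2:2])[O-:4].N#CC[C:8]#[CH:9]`

All four cases pair one partner, `[CH2:2]=[N+:1]([O-:4])C1CC1`, with a terminal alkyne. In that partner N1 carries a cyclopropyl group and the oxygen O4, and C2 is an unsubstituted methylene end, doubly bonded to N1. N1 bears the formal positive charge and O4 the formal negative one. In each alkyne C9 carries its hydrogen, and C8 carries the group that varies. That group sits directly on one of the atoms that take up a new bond: O4 ends up on C8, and C2 on C9.

Drawn for the cyanomethyl member, the reaction is `C1CC1[N+:1](=[CH2:2])[O-:4].N#CC[C:8]#[CH:9]>>N#CC[C:8]1=[CH:9][CH2:2][N:1](C2CC2)[O:4]1`. Two bonds form, C2-C9 and O4-C8, and in every member the reacting atoms make a ring of five atoms at the transition state. C2-N1 drops to a single bond. Each product keeps the cyclopropyl group on N1 and the varied group on C8, now a ring carbon doubly bonded to C9.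

The four alkynes are `[CH:9]#[C:8]CC#N`, `[CH:9]#[C:8]c1ccoc1`, `[CH:9]#[C:8]C1OCCO1` and `[CH:9]#[C:8]C(F)F`. The cyanomethyl group reaches C8 through a methylene carbon that carries the cyano group. The 3-furyl group joins C8 through an unsaturated carbon of a five-membered ring that holds one oxygen. The 1,3-dioxolan-2-yl group joins through the ring carbon lying between two oxygens, and the difluoromethyl group through a carbon bearing two fluorines. As drawn, the members fall into two groups: in three of them the atom on C8 is a saturated carbon, and in the 3-furyl member it is a ring carbon of the unsaturated kind. Two of those three put a pair of heteroatoms on the saturated carbon, and the third puts the cyano group there.

Working from the structures alone, the forecaster reasoned that electrons would flow mainly from the dipole into the alkyne. The forecaster expected that the barrier would fall as the group on C8 pulled down the acceptor orbital of the alkyne or steadied the developing bond at C8. The forecaster expected that the difluoromethyl member would have the lowest barrier, because its group should withdraw strongly by induction from its place on C8. The forecaster judged that the 3-furyl member would come second, because conjugation with the triple bond should spread the charge building at C8. The forecaster argued that the cyanomethyl member would come third, because one saturated carbon should mute the pull of its cyano group. The forecaster reasoned that the 1,3-dioxolan-2-yl member would have the highest barrier, because its group should act weakly through a saturated carbon and its size should hinder oxygen attack at C8.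

Turning to the energies, what follows is electronic energy at ωB97M-V/def2-TZVP on geometries from B3LYP-D3(BJ)/def2-SVP in the gas phase, with each barrier counted from the complex of the two partners, wherever nothing else is named. The blind forecast that the barriers would rise in the order the difluoromethyl member, the 3-furyl member, the cyanomethyl member and the 1,3-dioxolan-2-yl member does not hold: in rising order of the barrier in electronic energy above the complex of the two partners at ωB97M-V/def2-TZVP//B3LYP-D3(BJ)/def2-SVP in the gas phase: the difluoromethyl member, 15.5 kcal/mol, and the 1,3-dioxolan-2-yl member, 16.1 kcal/mol, about the same; the 3-furyl member, 18.2 kcal/mol, and the cyanomethyl member, 18.7 kcal/mol, about the same. The calculation gives a range of 3.2 kcal/mol between the lowest and the highest value of the barrier in electronic energy above the complex of the two partners at ωB97M-V/def2-TZVP//B3LYP-D3(BJ)/def2-SVP in the gas phase in the series.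

Does the reaction energy go along with the barrier here? In rising order of the reaction energy in electronic energy between the minima at the two ends of the path at ωB97M-V/def2-TZVP//B3LYP-D3(BJ)/def2-SVP in the gas phase: the 1,3-dioxolan-2-yl member, -46.0 kcal/mol, and the difluoromethyl member, -45.3 kcal/mol, about the same; the 3-furyl member, -43.1 kcal/mol, and the cyanomethyl member, -43.0 kcal/mol, about the same. Among the four members, in every pair that differs in both, the lower barrier in electronic energy above the complex of the two partners at ωB97M-V/def2-TZVP//B3LYP-D3(BJ)/def2-SVP in the gas phase goes with the lower reaction energy between the minima at the two ends of the path.

Now the transition states. For the progress of the bonds there, the bond orders are of Wiberg's kind, in the IAO basis, at B3LYP-D3(BJ)/def2-SVP. The transition state is early in all four members. On average the two forming bonds stand at 32% of their change in bond order at the transition state of the difluoromethyl member, and on average the two forming bonds stand at 32% of their change in bond order at the transition state of the cyanomethyl member. On average the two forming bonds stand at 32% of their change in bond order at the transition state of the 1,3-dioxolan-2-yl member, and on average the two forming bonds stand at 32% of their change in bond order at the transition state of the 3-furyl member.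

How long is O4-C8 at the four saddle points? In rising order of the length of O4-C8 at the transition state: the cyanomethyl member, 2.13 Å, and the 1,3-dioxolan-2-yl member, 2.15 Å, and the difluoromethyl member, 2.15 Å, about the same; the 3-furyl member, 2.25 Å. The optimised structures also show C2-C9 measuring 2.14 Å at the transition state of the difluoromethyl member and C2-C9 measuring 2.15 Å at the transition state of the cyanomethyl member. Beside these stand C2-C9 measuring 2.15 Å at the transition state of the 1,3-dioxolan-2-yl member and C2-C9 measuring 2.11 Å at the transition state of the 3-furyl member.

How evenly do the two forming bonds change in each member? Two of the members have a synchronicity of 0.84 at the transition state of the difluoromethyl member and a synchronicity of 0.87 at the transition state of the cyanomethyl member. The remaining two have a synchronicity of 0.86 at the transition state of the 1,3-dioxolan-2-yl member and a synchronicity of 0.81 at the transition state of the 3-furyl member.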